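Question: in the step `C[N-:8][N+:1]#[C:7]C(F)(F)F.CO/[CH:4]=[CH:3]/C>>CO[C@@H:4]1[C:7](C(F)(F)F)=[N:1][N:8](C)[C@H:3]1C`, which bonds have to be made and which broken between the labelled atoms, and what does its barrier come to, for this reaction and for a further one of its class?

As drawn, from left to right, this step is a 1,3-dipolar cycloaddition of a nitrile imine to an alkene.

Two bonds have to be made, C7-C4 and N8-C3, and no bond breaks outright: C7-N1 drops to a double bond and C4-C3 drops to a single bond. The nitrile imine `C[N-:8][N+:1]#[C:7]C(F)(F)F` is an open chain of three reacting atoms, C7, N1 and N8. As drawn, C7 is joined to N1 by a triple bond. N1 carries the formal positive charge and N8 the formal negative charge, and the molecule as a whole is neutral. C7 bears a trifluoromethyl group and no hydrogen, and N8 bears a methyl group. The alkene `C/[CH:3]=[CH:4]/OC` supplies the other two reacting atoms, C4 and C3, joined by a double bond. C4 bears a methoxy group, attached through its oxygen, and one hydrogen. C3 bears a methyl group and one hydrogen, and the methyl and methoxy substituents stand trans across the double bond as drawn. The labels pair the ends of the two molecules: C7 with the methoxy-bearing C4, N8 with the methyl-bearing C3. N1 gains no bond to either alkene carbon. N8-N1 is drawn as a single bond on both sides of the arrow. At the saddle point, C7, C4, C3, N8 and N1 form a ring of five atoms. The product `CO[C@@H:4]1[C:7](C(F)(F)F)=[N:1][N:8](C)[C@H:3]1C` holds a new ring of five atoms, with a carbon-nitrogen double bond between C7 and N1, no formal charges, and stereocentres at C3 and C4.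

In this class two molecules meet at the saddle point; level, geometries and harmonic frequencies: B3LYP-D3(BJ)/def2-SVP, gas phase; both barriers count from the separated molecules. The energy that vibrations keep at absolute zero, the zero-point energy, differs between starting point and saddle point: that difference is added. The barrier goes from 3.6 kcal/mol in electronic energy to 4.0 kcal/mol with zero-point energy: by +0.4 kcal/mol. 176 reactions counted for the class: a median correction of +1.4 kcal/mol, four in five between +0.8 kcal/mol and +1.6 kcal/mol. What to try on a further reaction of the class: add 1.4 kcal/mol, allow a margin of 0.6 kcal/mol; at least four cases in five stayed inside that. 3.6 kcal/mol plus 1.4 kcal/mol makes 5.0 kcal/mol; computed: 4.0 kcal/mol; the gap, 1.0 kcal/mol, lies outside the margin.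

How often such an estimate holds was counted on some computed cases of the class; for further cases it may hold less often.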